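`CC(C)(C)/[CH:2]=[CH:6]/[CH:1]=[CH2:9].N#C[C:5]#[CH:7]`

What does swapping the ethyl group on C2 of the diene for a tert-butyl group do to this ring closure?

The tert-butyl member as drawn: `CC(C)(C)/[CH:2]=[CH:6]/[CH:1]=[CH2:9].N#C[C:5]#[CH:7]>>CC(C)(C)[C@@H:2]1[CH:6]=[CH:1][CH2:9][CH:7]=[C:5]1C#N`. The ethyl member, with the other group on C2: `CC/[CH:2]=[CH:6]/[CH:1]=[CH2:9].N#C[C:5]#[CH:7]>>CC[C@@H:2]1[CH:6]=[CH:1][CH2:9][CH:7]=[C:5]1C#N`. Both use the same alkyne partner, with the cyano group on C5 and a hydrogen on C7. Two bonds form, C9-C7 and C2-C5, and the new six-membered ring runs C2, C6, C1, C9, C7, C5. In the drawn product C1-C6 rises to a double bond, C9-C1 and C6-C2 drop to single bonds, and C5-C7 drops from a triple to a double bond.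

The swapped group sits directly on C2, an atom that gains a bond. C9, the other end of the diene, is a methylene end with no group of its own. Open questions for now: how high is the barrier in each member? At the transition state, how far has C2-C5 come, the bond at the changed carbon, and how far C9-C7, the bond at the unchanged end? Where does each reaction end?

Convention for these notes: energies are given in electronic energy at ωB97M-V/def2-TZVP//B3LYP-D3(BJ)/def2-SVP in the gas phase and a barrier is counted from the separated molecules, unless something else is named. In the calculation, from the ethyl member to the tert-butyl member the barrier in electronic energy above the separated molecules at ωB97M-V/def2-TZVP//B3LYP-D3(BJ)/def2-SVP in the gas phase goes up by 2.3 kcal/mol, from 18.4 kcal/mol to 20.7 kcal/mol.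

Now the transition state of each member, where the reacting atoms form a ring of six atoms. For the wording here, by bond order is meant the Wiberg bond order in the IAO basis, by charge the IAO charge, at B3LYP-D3(BJ)/def2-SVP. Start with the changed carbon and its new bond, and set the bond at the methylene end beside it. Which of the two has come further? At the transition state of the tert-butyl member, C9-C7 is further along than C2-C5. Now with the ethyl group on C2: at the transition state of the ethyl member, C9-C7 is further along than C2-C5.

Where on the path do these saddle points sit? The transition state is early in both members. Member against member, at the two new bonds and the four carbons that join up, the two members are about the same in the share of its change in bond order that C9-C7 has made, the share of its change in bond order that C2-C5 has made, the charge on C9, the charge on C2, the charge on C7 and the charge on C5, all at the transition state.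

Then the far side of the step, with the ring closed and the two products relaxed: the reaction energy in electronic energy between the separate, relaxed molecules of the two sides at ωB97M-V/def2-TZVP//B3LYP-D3(BJ)/def2-SVP in the gas phase for the tert-butyl member, -66.1 kcal/mol, is higher than that for the ethyl member, -67.8 kcal/mol.

How far does the gap between the barriers hang on the method? With the functional of the geometries, the barrier in electronic energy above the separated molecules at B3LYP-D3(BJ)/def2-SVP in the gas phase for the ethyl member, 10.2 kcal/mol, is lower than that for the tert-butyl member, 12.9 kcal/mol.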